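How high is the barrier for this ring to lose sulfur dioxide, and which of the many possible numbers should I quote?

Start with the drawing. The reactant `O=[S:7]1(=O)[CH2:8][CH:9]=[C:4](c2ccc(Br)cc2)[CH2:1]1` holds a five-membered ring. The sulfur S7 carries two oxygens and stands between the methylene carbons C1 and C8. C4 sits next to C1 and bears the bromophenyl group, and its ring double bond runs to C9, the neighbour of C8. In the step, C8-S7 and C1-S7 break. C8-C9 and C4-C1 each rise to a double bond, and C9-C4 drops to a single bond. What remains is the diene `C=CC(=C)c1ccc(Br)cc1` beside `O=S=O`.

As drawn, from left to right, this step is a cheletropic loss of sulfur dioxide from a 3-sulfolene to a diene.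

From these structures one would expect both sulfur-carbon bonds to break in concert, over a barrier typical for this kind of step. The forecaster reasoned that conjugation with the aryl group would trim that barrier a bit. The forecaster reasoned that the strong sulfur-oxygen double bonds and the new conjugated system would compensate for the two lost sulfur-carbon bonds. It expected the electronic energy to end close to thermoneutral, on the uphill side.

Now to the energies. First the convention: barriers are counted from the reactant at its lowest located minimum; unless something else is named they are given in electronic energy, in the gas phase, at ωB97M-V/def2-TZVP//B3LYP-D3(BJ)/def2-SVP.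

For this saddle point the calculation gives a barrier in electronic energy above the reactant at its lowest located minimum at ωB97M-V/def2-TZVP//B3LYP-D3(BJ)/def2-SVP in the gas phase that comes to 33.7 kcal/mol. The blind forecast of 34.0 kcal/mol for the barrier in electronic energy above the reactant at its lowest located minimum at ωB97M-V/def2-TZVP//B3LYP-D3(BJ)/def2-SVP in the gas phase lies 0.3 kcal/mol over the calculated value and counts as a hit.

On the product side, the step carries an 18.2 kcal/mol reaction energy in electronic energy between the separate, relaxed molecules of the two sides at ωB97M-V/def2-TZVP//B3LYP-D3(BJ)/def2-SVP in the gas phase. The blind forecast of 6.0 kcal/mol for the reaction energy in electronic energy between the separate, relaxed molecules of the two sides at ωB97M-V/def2-TZVP//B3LYP-D3(BJ)/def2-SVP in the gas phase lies 12.2 kcal/mol under the calculated value.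

Now go through the kinds of energy, starting from that bare electronic energy. Zero-point energy comes in with a barrier in electronic energy with zero-point energy above the reactant at its lowest located minimum at ωB97M-V/def2-TZVP//B3LYP-D3(BJ)/def2-SVP in the gas phase that comes to 31.8 kcal/mol. Enthalpy brings a barrier in enthalpy above the reactant at its lowest located minimum at ωB97M-V/def2-TZVP//B3LYP-D3(BJ)/def2-SVP in the gas phase that comes to 32.0 kcal/mol. Free energy brings a barrier in free energy (harmonic, 1 atm) above the reactant at its lowest located minimum at ωB97M-V/def2-TZVP//B3LYP-D3(BJ)/def2-SVP in the gas phase that comes to 31.3 kcal/mol. Treating the low modes separately leads to a barrier in free energy (low modes after Grimme, 1 atm) above the reactant at its lowest located minimum at ωB97M-V/def2-TZVP//B3LYP-D3(BJ)/def2-SVP in the gas phase that comes to 31.3 kcal/mol.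

The standard state of a free energy for a dissolved species is the fixed reference concentration to which that free energy is referred. On that footing the calculation has a barrier in free energy (harmonic, 1 M) above the reactant at its lowest located minimum at ωB97M-V/def2-TZVP//B3LYP-D3(BJ)/def2-SVP in the gas phase that comes to 31.3 kcal/mol. With the low modes treated separately, there stands a barrier in free energy (low modes after Grimme, 1 M) above the reactant at its lowest located minimum at ωB97M-V/def2-TZVP//B3LYP-D3(BJ)/def2-SVP in the gas phase that comes to 31.3 kcal/mol.

Next keep the geometries and change the functional. On the geometries optimised at B3LYP-D3(BJ)/def2-SVP, the saddle point's and those of the minima on both sides, the barrier in electronic energy above the reactant at its lowest located minimum in the gas phase comes to 20.0 kcal/mol at B3LYP-D3(BJ)/def2-SVP, 30.1 kcal/mol at M06-2X/6-31G(d), 32.5 kcal/mol at PBE0-D3(BJ)/def2-TZVP, 33.9 kcal/mol at ωB97X-D/def2-TZVP and 33.7 kcal/mol at ωB97M-V/def2-TZVP. Set against the geometry's own level, the shifts are plain to state. Going from B3LYP-D3(BJ)/def2-SVP to M06-2X/6-31G(d)//B3LYP-D3(BJ)/def2-SVP, in electronic energy in the gas phase, raises the barrier, counted from the reactant at its lowest located minimum, by 10.0 kcal/mol. Next, going from B3LYP-D3(BJ)/def2-SVP to PBE0-D3(BJ)/def2-TZVP//B3LYP-D3(BJ)/def2-SVP, in electronic energy in the gas phase, raises the barrier, counted from the reactant at its lowest located minimum, by 12.5 kcal/mol. And going from B3LYP-D3(BJ)/def2-SVP to ωB97X-D/def2-TZVP//B3LYP-D3(BJ)/def2-SVP, in electronic energy in the gas phase, raises the barrier, counted from the reactant at its lowest located minimum, by 13.9 kcal/mol.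

Solvent comes last. Going from the gas phase to a conductor-like polarizable continuum model of acetonitrile at B3LYP-D3(BJ)/def2-SVP, in electronic energy, raises the barrier, counted from the reactant at its lowest located minimum, by 1.6 kcal/mol. With a second continuum treatment, going from the gas phase to the SMD (solvation model based on density) continuum model of acetonitrile at B3LYP-D3(BJ)/def2-SVP, in electronic energy, raises the barrier, counted from the reactant at its lowest located minimum, by 1.8 kcal/mol. For the remaining medium, going from the gas phase to a conductor-like polarizable continuum model of toluene at B3LYP-D3(BJ)/def2-SVP, in electronic energy, moves the barrier, counted from the reactant at its lowest located minimum, by 0.9 kcal/mol, which counts as about the same.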